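Look at the bonds in `COC(=O)[CH:7]=[N+:8]=[N-:4].FC(F)(F)[N:1]=[CH2:9]>>COC(=O)[C@H:7]1[N:8]=[N:4][N:1](C(F)(F)F)[CH2:9]1`. Two bonds have to form, C7-C9 and N4-N1, and no bond is cut outright as drawn. C7-N8 drops to a single bond, and C9-N1 drops to a single bond. Now read the two molecules atom by atom, as you would at the board. C7 carries the ester group, one hydrogen and a double bond to N8. N8 has the formal plus charge and a double bond to N4, which has the formal minus charge. In the other molecule, N1 carries the trifluoromethyl group and a double bond to the methylene carbon C9. Link C7 to C9 and N4 to N1, and you have closed a ring. Count its atoms in the drawn product: C7, N8, N4, N1 and C9, five in all, with a double bond between N8 and N4. The ester group stays on C7 and the trifluoromethyl group stays on N1, so both end up as substituents of that ring.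

As drawn, from left to right, this step is a 1,3-dipolar cycloaddition of a diazo compound to an imine.

You need two conventions next. The level is B3LYP-D3(BJ)/def2-SVP in the gas phase and the energies are given in electronic energy, unless something else is named; a barrier is counted from the complex of the two partners. Bond orders are Wiberg bond orders in the IAO basis. Now we walk the path from the reactant end, with your eye on the two new bonds.

Where does the transition state lie? The transition state lies at 39% of the stretch of the path in which the bonds change. Keep your eye on C7-C9 and N4-N1 there. 39% into the stretch of the path in which the bonds change, the electronic energy at B3LYP-D3(BJ)/def2-SVP in the gas phase stands at 19.5 kcal/mol above the complex of the two partners; C7-C9 is 1.97 Å long (bond order 0.51), N4-N1 is 2.33 Å long (0.24). Which of these two bonds has come further? At the transition state, C7-C9 is further along than N4-N1. And how far have the two of them got, taken as a pair? The two forming bonds have made 37% of their change in bond order at the transition state, on average: by that measure (under 40% early, over 60% late) it is early; where it lies on the way, in per cent of the stretch, is another measure.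

Now the height of the saddle point. The calculation gives a 19.5 kcal/mol barrier in electronic energy above the complex of the two partners at B3LYP-D3(BJ)/def2-SVP in the gas phase. Right beside it stands a 19.6 kcal/mol barrier in electronic energy above the complex of the two partners at ωB97M-V/def2-TZVP//B3LYP-D3(BJ)/def2-SVP in the gas phase. The path has a single stage.

Do the two new bonds change together or one after the other? Along the path N4-N1 lags behind C7-C9. You can put a place on the path to each of them. C7-C9 reaches half of its change at 38% of the stretch of the path in which the bonds change, and N4-N1 reaches half of its change at 63% of that stretch.

Now go back to C7-C9 and N4-N1. 99% into the stretch of the path in which the bonds change, the electronic energy at B3LYP-D3(BJ)/def2-SVP in the gas phase stands at 4.1 kcal/mol below the complex of the two partners; C7-C9 is 1.54 Å long (bond order 0.98), N4-N1 is 1.45 Å long (1.00). The point at 99% of that stretch is not the path's end: its energy stands 6.0 kcal/mol above the minimum at the product end of the path. The step comes out with a -10.1 kcal/mol reaction energy in electronic energy between the minima at the two ends of the path at B3LYP-D3(BJ)/def2-SVP in the gas phase.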